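`CO[C:3]1=[C:5](OC(C)C)[CH2:4][S:1](=O)(=O)[CH2:6]1>>CO[C:3]([C:5](OC(C)C)=[CH2:4])=[CH2:6].O=[S:1]=O`

`CO[C:3]1=[C:5](c2ccncc2)[CH2:4][S:1](=O)(=O)[CH2:6]1>>CO[C:3]([C:5](c1ccncc1)=[CH2:4])=[CH2:6].O=[S:1]=O`

The two reactions drawn here belong to one class: read from left to right, each is a cheletropic loss of sulfur dioxide from a 3-sulfolene to a diene.

The one difference between the two drawings lies on C5: the isopropoxy member carries an isopropoxy group there, joined through its oxygen, and the 4-pyridyl member carries a 4-pyridyl ring, a six-membered ring with one nitrogen, joined through the carbon opposite that nitrogen. Each reactant is a five-membered cyclic sulfone with one carbon-carbon double bond in the ring. Around that ring, S1, which bears two oxygens, is bonded to the methylene carbons C4 and C6; C4 is bonded to C5, C6 is bonded to C3, and C3 and C5 share the double bond. C3 bears a methoxy group in both members. In both reactions two bonds break, C4-S1 and C6-S1, and no new bond forms between the labelled atoms. C4-C5 rises to a double bond, C3-C6 rises to a double bond, and C5-C3 drops to a single bond. C5 holds neither breaking bond; it is the direct neighbour of C4, which holds one, so the changed group stands one atom away from a bond that breaks, on an atom whose own ring bonds change order. S1 leaves with its two oxygens as sulfur dioxide, and C4, C5, C3 and C6 remain as an open-chain diene.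

The kind of energy and the level stay the same throughout: electronic energy, at B3LYP-D3(BJ)/def2-SVP; one set of geometries, from the gas phase, serves both media; gaps of 1.0 kcal/mol or less are left uncalled; a barrier means, for both members, the height above the reactant at its lowest located minimum.

The isopropoxy member comes to a barrier of 18.1 kcal/mol in the gas phase, the 4-pyridyl member to one of 19.9 kcal/mol; the isopropoxy member's is the lower by 1.8 kcal/mol.

The barriers in a conductor-like polarizable continuum model of toluene are 18.1 kcal/mol for the isopropoxy member and 20.7 kcal/mol for the 4-pyridyl member: the two lie 2.6 kcal/mol apart, and the isopropoxy member has the lower barrier.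

The isopropoxy member's barrier moves by 0.0 kcal/mol from the gas phase to the conductor-like model of toluene, the 4-pyridyl member's by +0.8 kcal/mol; the 4-pyridyl member's barrier less the isopropoxy member's makes a gap of +1.8 kcal/mol before the change and of +2.6 kcal/mol after, a move of 0.8 kcal/mol.

With 397 pairs of 293 reactions of this class counted, 0.6 kcal/mol is the median size of a barrier's move and 0.4 kcal/mol that of a gap's; eight of ten gaps move by 0.8 kcal/mol or less; the order that is called in the gas phase, in 225 pairs, stands in the conductor-like model of toluene in 197, is turned round in none and is too close to call in 28; the count takes in this pair too.

With a further pair of the class in view, what the gap is in the gas phase serves as the estimate in the conductor-like model of toluene, and eight of ten stay within 0.8 kcal/mol of that; against a gap's 0.4 kcal/mol, a barrier's own median move is 0.6 kcal/mol: more, but not twice as much; what is counted is what the change of medium does to a pair's gap, not the error of the continuum model.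

This pair's own move of the gap, 0.8 kcal/mol, lies within the 0.8 kcal/mol that covers eight cases of ten; and the order stands: the lower barrier is the isopropoxy member's in the gas phase and in the conductor-like model of toluene.

How often such an estimate holds was counted on some computed cases of the class; for further cases it may hold less often.

Outside that comparison, on the same geometries, the more reliable ωB97M-V/def2-TZVP gives gas-phase barriers of 32.4 kcal/mol for the isopropoxy member and 32.0 kcal/mol for the 4-pyridyl member. By those values the two barriers are too close to rank. In toluene, by the same solvent shifts as above, they become 32.4 kcal/mol for the isopropoxy member and 32.8 kcal/mol for the 4-pyridyl member, so there the two barriers are too close to rank.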